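Look at the drawn reaction and ask which groups sit at the reacting atoms: `CC[C:7]1=[CH:1][S:5][C:8](C)(C)[CH:9]=[CH:3]1>>CC/[C:7]([CH:1]=[S:5])=[CH:3]/[CH:9]=[C:8](C)C`. What does C8 carry? Two methyl groups, and with S5 and C9 as its ring neighbours it is the saturated carbon of the six-membered ring. S5 bears no substituent, just its bonds to C8 and C1. C7 bears the ethyl group, while C1, C3 and C9 each bear one hydrogen. The ring's two double bonds are C7-C1 and C9-C3; C1 of the one is bonded to S5, and C9 of the other is bonded to C8. As drawn, from left to right, this step is a six-electron ring opening of a 2H-thiopyran, in which the bond from sulfur to the saturated ring carbon breaks, to an open-chain thiocarbonyl compound with a cis middle double bond. Which bonds change, then? S5-C8 breaks, and the ring is open. C7-C1 drops to a single bond, and C9-C3 drops to a single bond. Where do the new double bonds stand? S5-C1 rises to a double bond, C3-C7 rises to a double bond, and C8-C9 rises to a double bond. In the product S5 is a terminal sulfur, bonded to C1 alone, and C8, with its two methyl groups, is the end of the chain.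
Measured from the reactant at its lowest located minimum, the two barriers share one level, B3LYP-D3(BJ)/def2-SVP, which also gave geometries and harmonic frequencies; the gas counts as ideal, 1 atm, 298.15 K; in this class one molecule passes through the saddle point. Three terms lead from the electronic barrier to the free energy of activation: zero-point energy, thermal enthalpy, and minus the temperature times the entropy, each as a change. -1.7 kcal/mol: that is the correction of this step, whose barrier is 24.5 kcal/mol in electronic energy and 22.8 kcal/mol in free energy. Taken alone the entropy term amounts to -0.3 kcal/mol; with one molecule, translation is kept and rotation nearly so, and what changes is vibration. Counted over 53 of the class's steps, the correction has a median of -1.6 kcal/mol; the middle four fifths reach from -2.2 kcal/mol to -1.4 kcal/mol; the step told here lies inside that range. To estimate a further step of this class, take 1.6 kcal/mol off its electronic barrier and expect to be within 0.6 kcal/mol, as for at least four in five counted steps. Applied here the rule yields 22.9 kcal/mol, the calculation 22.8 kcal/mol; that leaves 0.1 kcal/mol, which is inside the margin. B3LYP-D3(BJ)/def2-SVP puts this step's electronic barrier too low: on the same geometries ωB97M-V/def2-TZVP gives 32.9 kcal/mol.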